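Look at what the drawing puts on the reacting atoms: `COC(=O)[N-:4]/[N+:9](C)=[N:5]/C.N#CC[CH:1]=[CH2:7]>>COC(=O)[N:4]1[N:9](C)[N:5](C)[CH2:7][C@H:1]1CC#N`. What do you see on the left? In `C/[N:5]=[N+:9](\C)[N-:4]C(=O)OC` three nitrogens stand in a row. N4, at one end, carries the formal negative charge and the methyl ester group. N9, in the middle, carries the formal positive charge and a methyl group. N5, at the other end, carries a methyl group and is double-bonded to N9. Now the right-hand partner, `[CH2:7]=[CH:1]CC#N`: C1 carries the cyanomethyl group, and C7 is a methylene end.

Which bonds change? Two new bonds form, N5-C7 and N4-C1. N5-N9 drops to a single bond, and C7-C1 drops to a single bond. The product, `COC(=O)[N:4]1[C@H:1](CC#N)[CH2:7][N:5](C)[N:9]1C`, holds a five-membered ring of N4, N9, N5, C7 and C1, with the cyanomethyl group on C1, right next to N4. As drawn, from left to right, this step is a 1,3-dipolar cycloaddition of an azimine to an alkene.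

The transition state here has the endo shape. Where does its geometry come from? The saddle point and the minima on both sides were optimised at B3LYP-D3(BJ)/def2-SVP in the gas phase, and every other level is a single point on those geometries. So you have questions to ask. What does going to another level do to the barrier? How high is the barrier at each level? And what happens when you count from a different starting point?

We need energies now. Unless something else is named, an energy here is an electronic energy at B3LYP-D3(BJ)/def2-SVP in the gas phase, and a barrier is counted from the separated molecules.

Take the shifts in turn, one basis set after the other. Set against B3LYP-D3(BJ)/def2-SVP, M06-2X/6-31G(d)//B3LYP-D3(BJ)/def2-SVP raises the barrier, counted from the separated molecules, by 2.9 kcal/mol, both in electronic energy in the gas phase. Now the other basis set. Set against B3LYP-D3(BJ)/def2-SVP, M06-2X/def2-TZVP//B3LYP-D3(BJ)/def2-SVP raises the barrier, counted from the separated molecules, by 8.8 kcal/mol, both in electronic energy in the gas phase.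

And the barriers themselves? In the calculation, the barrier in electronic energy above the separated molecules in the gas phase, always with the saddle point and the minima on both sides as optimised at B3LYP-D3(BJ)/def2-SVP, comes to 1.7 kcal/mol at B3LYP-D3(BJ)/def2-SVP, 4.6 kcal/mol at M06-2X/6-31G(d) and 10.5 kcal/mol at M06-2X/def2-TZVP.

Now turn to the two partners sitting side by side as a complex. How high is the saddle point above that complex? The calculation has a barrier in electronic energy above the complex of the two partners at B3LYP-D3(BJ)/def2-SVP in the gas phase that comes to 15.1 kcal/mol. Counted from the complex of the two partners the barrier in electronic energy at B3LYP-D3(BJ)/def2-SVP in the gas phase is 13.4 kcal/mol higher than counted from the separated molecules. The depth of the complex is no sharp number here: in a double-zeta basis close partners borrow each other's basis functions, and that lowers both the complex and the transition state by a few kcal/mol against the separated molecules.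

Last, where does the ring product stand against the starting molecules? The calculation has a reaction energy in electronic energy between the separate, relaxed molecules of the two sides at B3LYP-D3(BJ)/def2-SVP in the gas phase that comes to -47.9 kcal/mol. Next stands a reaction energy in electronic energy between the separate, relaxed molecules of the two sides at M06-2X/6-31G(d)//B3LYP-D3(BJ)/def2-SVP in the gas phase that comes to -54.4 kcal/mol. Then comes a reaction energy in electronic energy between the separate, relaxed molecules of the two sides at M06-2X/def2-TZVP//B3LYP-D3(BJ)/def2-SVP in the gas phase that comes to -46.6 kcal/mol.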